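`CC[C:2](C(=O)OC)=[N+:5]=[N-:9].C[C:8]#[C:3]Br>>CC[C@:2]1(C(=O)OC)[N:5]=[N:9][C:3](Br)=[C:8]1C`

`C=C[C:2](C(=O)OC)=[N+:5]=[N-:9].C[C:8]#[C:3]Br>>C=C[C@@:2]1(C(=O)OC)[N:5]=[N:9][C:3](Br)=[C:8]1C`

One class holds both reactions shown: taken from left to right as drawn, either one is a 1,3-dipolar cycloaddition of a diazo compound to an alkyne.

The single change between the two reactions is the group on C2: an ethyl group in the ethyl member, a vinyl group in the vinyl member. In either member the left-hand side holds two separate molecules. One is the diazo compound, whose C2 bears that group and a methyl ester group and is joined through N5 to the terminal N9, with a positive formal charge on N5 and a negative one on N9. The other is the alkyne, whose triple bond C8-C3 has a methyl group on C8 and a bromine atom on C3. The right-hand side holds one molecule, a five-membered ring of C2, N5, N9, C3 and C8. Two bonds form, C2-C8 and N9-C3, and these close the ring. C2-N5 drops to a single bond, C8-C3 is a double bond in the ring, and the formal charges on N5 and N9 are gone. No pair of atoms bonded on the left-hand side stands unbonded on the right-hand side. The changed group stands directly on C2 on both sides, so it sits on an atom whose bonds change: on the right-hand side, on the ring carbon that carries the new bond C2-C8.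

Two reaction energies within 1.0 kcal/mol of each other are too close to call; otherwise the more negative one is named as the lower; neither the kind of energy nor the medium changes: each number is an electronic reaction energy in the gas phase; one definition serves both members: right-hand side less left-hand side, taken between the separate, relaxed molecules of the two sides; the same structures, those optimised at B3LYP-D3(BJ)/def2-SVP, are used at both levels.

At B3LYP/def2-SVP, -39.9 kcal/mol is computed as the reaction energy of the ethyl member, -33.2 kcal/mol as that of the vinyl member: a difference of 6.7 kcal/mol, and the ethyl member lies lower.

Taken at B3LYP-D3(BJ)/def2-SVP, the reaction energy is -49.6 kcal/mol in the ethyl member's case and -42.9 kcal/mol in the vinyl member's: the ethyl member is lower in reaction energy by 6.7 kcal/mol.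

Run the vinyl member's reaction forwards and the ethyl member's backwards, on paper: the energy of that exchange is the vinyl member's reaction energy less the ethyl member's.

Putting B3LYP-D3(BJ)/def2-SVP in place of B3LYP/def2-SVP shifts the ethyl member's reaction energy by -9.7 kcal/mol and the vinyl member's by -9.7 kcal/mol; the difference is +6.7 kcal/mol both times: unchanged to the tenth.

For 329 pairs from 315 reactions of the class, signs aside, the median is 6.8 kcal/mol for a reaction energy's shift and 0.7 kcal/mol for a difference's change, and 1.7 kcal/mol bounds the change in eight pairs out of ten; a lower member can be named at B3LYP/def2-SVP in 241 pairs: at B3LYP-D3(BJ)/def2-SVP the same member is lower in 218, the other in 5, and the call is too close in 18; this pair was itself counted.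

If the pair is a new one of this class, no correction is applied: the difference at B3LYP/def2-SVP is taken over at B3LYP-D3(BJ)/def2-SVP, and eight times out of ten that misses by 1.7 kcal/mol or less; of the 241 ranked pairs the ranking survives in 218; single reaction energies are shifted at least twice as much, 6.8 kcal/mol against 0.7 kcal/mol in the median; agreement between the two settings is counted; the accuracy of either level is a separate matter.

The rule holds exactly here: the difference is the same to the tenth at both settings; and the ethyl member keeps the lower reaction energy from B3LYP/def2-SVP to B3LYP-D3(BJ)/def2-SVP.

How often such an estimate holds was counted on some computed cases of the class; for further cases it may hold less often.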